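`CO/[CH:8]=[CH:4]/[CH2:1][O:3][C:5](C)=[CH2:2]`

The carbon C8 carries a methoxy group and one hydrogen, and a double bond joins it to C4, which bears one hydrogen. C4 is also bonded to C1, a methylene carbon, and C1 is bonded to the ether oxygen O3. The other bond of O3 goes to C5, which carries a methyl group and is joined by a double bond to C2, a terminal methylene carbon with two hydrogens. The double bond between C4 and C8 is drawn with the methoxy group and C1 on opposite sides. The reactant is therefore an open-chain ether with two carbon-carbon double bonds, one on each side of the C1-O3 link: `C=C(C)OC/C=C/OC`, or with its reacting atoms labelled, `CO/[CH:8]=[CH:4]/[CH2:1][O:3][C:5](C)=[CH2:2]`. It has no ring and no stereocentre as drawn. The whole change takes place within this one molecule, `CO/[CH:8]=[CH:4]/[CH2:1][O:3][C:5](C)=[CH2:2]>>CO[C@@H:8]([CH2:2][C:5](C)=[O:3])[CH:4]=[CH2:1]`. The new bond C2-C8 forms, joining the methylene carbon to the methoxy-bearing carbon, and O3-C1 breaks. In the same step, C5-O3 rises to a double bond, C1-C4 rises to a double bond, C2-C5 drops to a single bond and C4-C8 drops to a single bond. The atoms C1, O3, C5, C2, C8 and C4 make up the ring of six atoms at the transition state, which is a boat. The product, `[CH2:1]=[CH:4][C@H:8]([CH2:2][C:5](C)=[O:3])OC`, is an open-chain ketone with the same atoms as the reactant. The methyl group stays on C5, now the carbonyl carbon with O3 as its oxygen. C2 is now a methylene link between C5 and C8. The methoxy group stays on C8, which now carries one hydrogen, C2 and C4 and is a stereocentre, drawn as one configuration. C4 and C1 form a terminal vinyl group on C8, with C1 as its methylene end. For this reaction's class there is a card, counted over 42 reactions that we computed ourselves; as drawn, each is a Claisen-type [3,3]-sigmatropic rearrangement of an allyl vinyl or allyl aryl ether, sulfide or amine, and each has a path that joins its two ends; all of them are computed here along the path that passes through a boat-shaped saddle point, start from a 2,6-disubstituted allyl vinyl ether, and vary in the (E) group on the end carbon of the allyl part, with a methyl group on the oxygen-bearing vinyl carbon. A barrier counts from the minimum at the reactant end of the path; all energies are electronic, at ωB97M-V/def2-TZVP//B3LYP-D3(BJ)/def2-SVP in the gas phase. The card's barriers have a median of 34.9 kcal/mol; eight of ten lie between 33.7 kcal/mol and 35.5 kcal/mol. The card's test on itself: each member is left out in turn and given the median of the others; the mean absolute error is 0.5 kcal/mol, and 98% of the estimates lie within two kcal/mol. The card's estimate for this reaction, made without it, comes to 35.0 kcal/mol. Computed for this reaction itself, the barrier is 34.1 kcal/mol. Against the card's middle eight tenths this barrier lies inside the span. The estimate is 0.9 kcal/mol too high; this miss is about as large as the card's mean error, 0.5 kcal/mol. At the saddle point, for C2-C8 the card's middle eight tenths run from 2.38 Å to 2.45 Å, the card's estimate is 2.42 Å, the calculated length 2.44 Å; for O3-C1 the card's middle eight tenths run from 1.93 Å to 2.02 Å, the card's estimate is 1.97 Å, the calculated length 2.07 Å. Judged by how far the bond changes have come, the transition state is central.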